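Two bonds have to be made in `Fc1ccc([N:8]=[N+:6]=[N-:7])cc1.CCOC[C:9]#[CH:3]>>CCOC[c:9]1[n:8](-c2ccc(F)cc2)[n:6][n:7][cH:3]1`: N8-C9 and N7-C3. The drawing asks for no bond to be broken outright. I start with the atoms. In `[N-:7]=[N+:6]=[N:8]c1ccc(F)cc1`, N8 carries the para-fluorophenyl ring, N6 sits in the middle of the azide with the formal plus charge, and N7 is the terminal nitrogen with the formal minus charge. In `[CH:3]#[C:9]COCC`, C3 is the end carbon of the alkyne and carries the hydrogen, while C9 is the inner alkyne carbon and carries the ethoxymethyl chain. So N8 goes onto the carbon with the chain, and N7 goes onto the carbon with the hydrogen. The labels fix that pairing. In the drawn product, the ring has five members: three nitrogens and two carbons. The para-fluorophenyl ring stays on N8, and the ethoxymethyl chain stays on C9. C9-C3 is drawn as a triple bond in the alkyne, and N6-N7 is drawn as a double bond in the azide. Both of them end up as ring bonds.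

As drawn, from left to right, this step is a 1,3-dipolar cycloaddition of an azide to an alkyne.

So I have one step to follow. The path runs in one stage. Now I need numbers, and I fix their terms. The setting, unless another is named: electronic energy, B3LYP-D3(BJ)/def2-SVP, the gas phase, with a barrier measured from the complex of the two partners. Charges are IAO charges and bond orders are Wiberg bond orders in the IAO basis.

I follow the path from the reactant end. Where does the transition state lie? The transition state is reached at 29% of the stretch of the path in which the bonds change. For N8-C9 and N7-C3 I look at that very point: the point at 29% of the stretch of the path in which the bonds change has an electronic energy at B3LYP-D3(BJ)/def2-SVP in the gas phase of 18.5 kcal/mol above the complex of the two partners, with 2.28 Å for N8-C9 (bond order 0.24), 2.07 Å for N7-C3 (0.35).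

How high is the barrier? The calculation finds an 18.5 kcal/mol barrier above the complex of the two partners, in electronic energy at B3LYP-D3(BJ)/def2-SVP in the gas phase. Beside it I set a 23.0 kcal/mol barrier above the complex of the two partners, in electronic energy at ωB97M-V/def2-TZVP//B3LYP-D3(BJ)/def2-SVP in the gas phase.

Is this transition state early or late? Early or late is judged here by the bond orders: on average the two forming bonds have come 23% of their way at the transition state (early under 40%, late over 60%), which makes it early; the place on the way, in per cent of the stretch, is a second measure.

I go on along the path and look again at N8-C9 and N7-C3: the point at 97% of the stretch of the path in which the bonds change has an electronic energy at B3LYP-D3(BJ)/def2-SVP in the gas phase of 49.8 kcal/mol below the complex of the two partners, with 1.50 Å for N8-C9 (bond order 1.12), 1.38 Å for N7-C3 (1.28).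

At 97% of that stretch the path is not yet at its end: the energy there lies 15.5 kcal/mol above the minimum at the product end of the path. For the whole step the calculation gives a reaction energy that comes to -65.3 kcal/mol between the minima at the two ends of the path, in electronic energy at B3LYP-D3(BJ)/def2-SVP in the gas phase.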